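A: Faced with `C=C/[C:4](OCC)=[CH:7]\[CH:8]=[CH:5]/[CH3:1]>>C=C[C@@H:4](OCC)/[CH:7]=[CH:8]\[CH:5]=[CH2:1]`, the forecaster pictured a cyclic, concerted migration of H1 in a fairly stiff ring. As drawn, from left to right, this step is a [1,5]-sigmatropic hydrogen shift.

B: Read the drawing for me. Which atoms take part?

A: H1 sits on the methyl carbon C1 and has to reach C4, the carbon that bears the ethoxy group and the vinyl group. Between them run C5, C8 and C7. C1-C5 and C8-C7 rise to double bonds, and C5-C8 and C7-C4 drop to single bonds.

B: What did that suggest about the cost?

A: The forecaster reasoned that a carbon-hydrogen bond must be stretched considerably before the new bond compensates. It thought that this stretch would set the scale of the barrier.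

B: And the groups on C4?

A: They were expected to change the picture only modestly. The forecaster argued that the oxygen lone pair and the vinyl conjugation would polarize C7-C4 and make C4 a somewhat willing acceptor of hydrogen. That should trim the barrier relative to the bare system.

B: What about the two ends of the step?

A: The forecaster judged that the product would give up some conjugation and that the step would run mildly uphill. A mildly uphill concerted transfer should put the transition state near the midpoint, so the forecaster concluded that it would be central.

B: And the two bonds to H1 at that point?

A: The forecaster expected H1-C1 to be stretched considerably and H1-C4 to be a little longer than H1-C1.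

B: Now the calculation. What kind of point is the saddle?

A: The optimised structure has a single imaginary frequency of 1524i cm-1, and the path has a single stage.

B: Take the carbon that H1 leaves.

A: The path opens with an H1-C1 distance of 1.10 Å at the reactant end of the path, and the saddle point has an H1-C1 distance of 1.44 Å at the transition state. The forecast of 1.42 Å for H1-C1 came out 0.02 Å too short, which counts as a hit.

B: And the carbon that receives it?

A: The path closes with an H1-C4 distance of 1.11 Å at the product end of the path, and the saddle point has an H1-C4 distance of 1.44 Å at the transition state. The forecast of 1.46 Å for H1-C4 came out 0.02 Å too long, which counts as a hit. H1-C4 at the transition state, 1.44 Å, and H1-C1, 1.44 Å, are about the same.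

B: How high is the climb?

A: The setting, unless another is named: electronic energy, ωB97M-V/def2-TZVP//B3LYP-D3(BJ)/def2-SVP, the gas phase, with a barrier measured from the reactant at its lowest located minimum. The calculation gives a barrier that comes to 45.4 kcal/mol in electronic energy above the reactant at its lowest located minimum at ωB97M-V/def2-TZVP//B3LYP-D3(BJ)/def2-SVP in the gas phase. The blind forecast of 33.0 kcal/mol for the barrier in electronic energy above the reactant at its lowest located minimum at ωB97M-V/def2-TZVP//B3LYP-D3(BJ)/def2-SVP in the gas phase came out 12.4 kcal/mol too low.

B: What separates the two ends of the step?

A: The step carries a reaction energy of 10.3 kcal/mol in electronic energy between the reactant and the product, each at its lowest located minimum at ωB97M-V/def2-TZVP//B3LYP-D3(BJ)/def2-SVP in the gas phase.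

B: Turn to the electrons now. What happens on the migrating atom and on the carbon it leaves?

A: The bond orders are of Wiberg's kind, in the IAO basis and the charges are IAO charges, at B3LYP-D3(BJ)/def2-SVP. H1 carries 0.14 e on H1 at the reactant end of the path and 0.12 e on H1 at the transition state. C1 carries -0.38 e on C1 at the reactant end of the path and -0.33 e on C1 at the transition state.

B: How far have the two bonds to H1 come?

A: The saddle point has a bond order of 0.45 for H1-C1 beside a bond order of 0.44 for H1-C4. H1-C1 stands at 53% of its change in bond order, and H1-C4 stands at 48% of its change in bond order. On average the two forming and breaking bonds stand at 51% of their change in bond order, with a synchronicity of 0.95 at the transition state.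

B: And the carbon chain between them?

A: The saddle point has a bond order of 1.43 for C1-C5 at the transition state and a bond order of 1.55 for C8-C7. Beside these stand a bond order of 1.37 for C5-C8 and a bond order of 1.22 for C7-C4.

B: What does the motion over the saddle look like?

A: H1-C4 makes up 52% of the stretching of the two forming and breaking bonds in the imaginary mode, and H1-C1 makes up 48% of the stretching of the two forming and breaking bonds in the imaginary mode. Along the path H1-C1 and H1-C4 change together.

B: Where does that leave the look of the saddle point?

A: The blind forecast that the transition state would be central holds: this is a central transition state.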